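`COC[C:7]1([C:1](=O)[N:5]=[N+:6]=[N-:3])CC1>>COC[C:7]1([N:5]=[C:1]=O)CC1.[N:6]#[N:3]`

`CCC[C:7]1([C:1](=O)[N:5]=[N+:6]=[N-:3])CC1>>CCC[C:7]1([N:5]=[C:1]=O)CC1.[N:6]#[N:3]`

Each of the two reactions drawn here, read from left to right, is a Curtius rearrangement.

The methoxymethyl member and the propyl member share everything but one group. Each reactant is an acyl azide built on a three-membered carbon ring. One ring carbon, C7, bears the carbonyl carbon C1, and the other two ring carbons are methylene units. C1 carries the carbonyl oxygen and the azide chain of N5, N6 and N3, with N5 bonded to C1 and N3 at the free end. In both reactions C7-N5 forms, while C7-C1 and N5-N6 break. C1-N5 rises to a double bond, and the carbonyl oxygen stays on C1. The one group that is changed stands directly on C7, itself a reacting atom. In the methoxymethyl member, this group joins C7 through a methylene carbon that bears an oxygen, and that oxygen bears a methyl group. In the propyl member, it is an unbranched chain of three carbons joined to C7 through its end carbon. No bond of either group forms or breaks. Each reaction yields two products: an isocyanate, which keeps the ring and the group on C7, and dinitrogen, made of N6 and N3 joined by a triple bond.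

Electronic energy and the gas phase apply to every barrier here; either member's barrier starts from the reactant at its lowest located minimum; at 1.0 kcal/mol or less a gap counts as too close to call; one set of geometries, from B3LYP-D3(BJ)/def2-SVP, serves both levels. The methoxymethyl member comes to a barrier of 41.2 kcal/mol at B3LYP-D3(BJ)/def2-SVP, the propyl member to one of 39.2 kcal/mol; the gap is 2.0 kcal/mol, and the lower barrier is the propyl member's. At B3LYP-D3(BJ)/def2-TZVP one finds a barrier of 34.8 kcal/mol for the methoxymethyl member and of 33.2 kcal/mol for the propyl member; between the two lies a gap of 1.6 kcal/mol, the propyl member being the lower. With the change of level the methoxymethyl member's barrier moves by -6.4 kcal/mol and the propyl member's by -6.0 kcal/mol: the gap (the propyl member's barrier less the methoxymethyl member's) goes from -2.0 kcal/mol to -1.6 kcal/mol and so moves by 0.4 kcal/mol. With 297 pairs of 203 reactions of this class counted, 5.7 kcal/mol is the median size of a barrier's move and 0.2 kcal/mol that of a gap's; eight of ten gaps move by 0.6 kcal/mol or less; where the gap is called at B3LYP-D3(BJ)/def2-SVP, in 146 pairs, the order holds at B3LYP-D3(BJ)/def2-TZVP in 129, turns in none and is too close to call in 17; the count takes in this pair too. If a further pair of this class is in question, the gap at B3LYP-D3(BJ)/def2-TZVP is estimated as the gap at B3LYP-D3(BJ)/def2-SVP, plus or minus 0.6 kcal/mol in eight cases of ten; the barriers themselves move at least twice as far: 5.7 kcal/mol in the median against 0.2 kcal/mol; what is counted is what the change of level does to a pair's gap, not the error of either level. For this pair the gap's move is 0.4 kcal/mol: within the 0.6 kcal/mol that covers eight cases of ten; and the order stands: the lower barrier is the propyl member's at B3LYP-D3(BJ)/def2-SVP and at B3LYP-D3(BJ)/def2-TZVP.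

How often such an estimate holds was counted on some computed cases of the class; for further cases it may hold less often.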